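The question is which bonds change between which atoms in this step, and what stands at those atoms. In `C=C[C:8]#[N+:2][O-:6].COC[C:3]#[N:9]>>C=C[c:8]1[n:2][o:6][c:3](COC)[n:9]1`, a vinyl group stands on C8 and a methoxymethyl group on C3. As drawn, from left to right, this step is a 1,3-dipolar cycloaddition of a nitrile oxide to a cyano group. The nitrile oxide, `C=C[C:8]#[N+:2][O-:6]`, has C8 joined by a triple bond to N2, which carries a formal positive charge, and N2 is joined by a single bond to O6, which carries a formal negative charge. The partner, `COC[C:3]#[N:9]`, is methoxyacetonitrile: C3 is joined by a triple bond to N9, and the methylene carbon on C3 carries the methoxy oxygen. Two bonds form: C8-N9 joins the carbon end of the nitrile oxide to the nitrogen of the cyano group, and O6-C3 joins its oxygen end to the carbon of the cyano group. C8-N2 and N9-C3, triple as drawn in the reactants, become ring bonds of the product, `C=C[c:8]1[n:2][o:6][c:3](COC)[n:9]1`, whose five-membered ring of O6, N2, C8, N9 and C3 carries no formal charge. The geometries are those optimised in the gas phase, and a solvent model enters by single-point energies on them; one level serves throughout, B3LYP-D3(BJ)/def2-SVP, and the energies are electronic; as its zero a barrier has the separated molecules. From the gas phase to a conductor-like polarizable continuum model of toluene this step's barrier goes from 7.3 kcal/mol to 9.5 kcal/mol: a change of +2.2 kcal/mol. With 66 steps of this class counted, eight of ten shifts lie from +1.4 kcal/mol to +2.7 kcal/mol, around a median of +2.0 kcal/mol; this step belongs to those counted and lies within that span. If a further step of this class is in question, add 2.0 kcal/mol to its barrier in the gas phase to estimate the one in the conductor-like model of toluene; the margin on that is 0.7 kcal/mol, the farthest that the span runs from its median; the margin takes up the spread of the shift: how near a continuum model comes to a real solvent is another matter. With this step's own numbers the rule reads 7.3 kcal/mol plus 2.0 kcal/mol, or 9.3 kcal/mol; the calculation in the conductor-like model of toluene gives 9.5 kcal/mol, a distance of 0.2 kcal/mol, inside the margin; without the 2.0 kcal/mol of the rule the gap is 2.2 kcal/mol.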